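In `Clc1ccc([CH:3]=[N+:8]=[N-:2])cc1.C[C:4]#[C:1]C>>C[C:4]1=[C:1](C)[N:2]=[N:8][C@@H:3]1c1ccc(Cl)cc1`, two new bonds have to be made: C3-C4 forms between the carbon that carries the chlorophenyl ring and one alkyne carbon, and N2-C1 forms between the terminal nitrogen and the other alkyne carbon. No bond is drawn as broken. C3-N8 drops to a single bond, C4-C1 drops to a double bond, and N2-N8 is drawn double on both sides. C3 keeps its hydrogen and its aryl group, and C4 and C1 each keep a methyl group. As drawn, from left to right, this step is a 1,3-dipolar cycloaddition of a diazo compound to an alkyne. The drawn product closes C3, C4, C1, N2 and N8 into a ring of five atoms.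

At the saddle point between the two sides, the reacting atoms form a ring of five atoms. The saddle point and the minima on both sides were optimised at B3LYP-D3(BJ)/def2-SVP in the gas phase, and every other level in this discussion is a single point on those geometries. How high is the barrier at each of these levels? How far does the number differ from one level to the next? And what becomes of the reaction energy? Unless something else is named, barriers are counted from the separated molecules and given in electronic energy, in the gas phase, at B3LYP-D3(BJ)/def2-SVP.

Begin with the two levels that carry the same functional name as the geometry's own level. For this saddle point, going from B3LYP-D3(BJ)/def2-SVP to B3LYP/def2-SVP//B3LYP-D3(BJ)/def2-SVP, in electronic energy in the gas phase, raises the barrier, counted from the separated molecules, by 8.2 kcal/mol. The second of them brings another basis set, and going from B3LYP-D3(BJ)/def2-SVP to B3LYP-D3(BJ)/6-31G(d)//B3LYP-D3(BJ)/def2-SVP, in electronic energy in the gas phase, lowers the barrier, counted from the separated molecules, by 1.8 kcal/mol. Then come two levels of another functional, each with a basis set of its own, and going from B3LYP-D3(BJ)/def2-SVP to M06-2X/6-311+G(d,p)//B3LYP-D3(BJ)/def2-SVP, in electronic energy in the gas phase, raises the barrier, counted from the separated molecules, by 3.3 kcal/mol. For the second of these, going from B3LYP-D3(BJ)/def2-SVP to M06-2X/6-31G(d)//B3LYP-D3(BJ)/def2-SVP, in electronic energy in the gas phase, raises the barrier, counted from the separated molecules, by 2.3 kcal/mol. The last level has a third functional and the basis set of the geometry's own level, and going from B3LYP-D3(BJ)/def2-SVP to PBE0-D3(BJ)/def2-SVP//B3LYP-D3(BJ)/def2-SVP, in electronic energy in the gas phase, moves the barrier, counted from the separated molecules, by 0.2 kcal/mol: the two values count as about the same.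

Now the barriers themselves, in the same order, behind the value of the geometry's own level. In the calculation, the barrier in electronic energy above the separated molecules in the gas phase, always with the saddle point and the minima on both sides as optimised at B3LYP-D3(BJ)/def2-SVP, comes to 15.6 kcal/mol at B3LYP-D3(BJ)/def2-SVP, 23.8 kcal/mol at B3LYP/def2-SVP, 13.8 kcal/mol at B3LYP-D3(BJ)/6-31G(d), 18.9 kcal/mol at M06-2X/6-311+G(d,p), 17.9 kcal/mol at M06-2X/6-31G(d) and 15.4 kcal/mol at PBE0-D3(BJ)/def2-SVP.

Now the reaction energies, from `[N-]=[N+]=Cc1ccc(Cl)cc1` and `CC#CC` to `CC1=C(C)[C@@H](c2ccc(Cl)cc2)N=N1`, again in the same order of levels. The geometry's own level has a reaction energy that comes to -48.1 kcal/mol in electronic energy between the separate, relaxed molecules of the two sides at B3LYP-D3(BJ)/def2-SVP in the gas phase. The first single point yields a reaction energy that comes to -40.0 kcal/mol in electronic energy between the separate, relaxed molecules of the two sides at B3LYP/def2-SVP//B3LYP-D3(BJ)/def2-SVP in the gas phase. The second brings a reaction energy that comes to -52.3 kcal/mol in electronic energy between the separate, relaxed molecules of the two sides at B3LYP-D3(BJ)/6-31G(d)//B3LYP-D3(BJ)/def2-SVP in the gas phase. The next functional, in its first basis set here, gives a reaction energy that comes to -49.6 kcal/mol in electronic energy between the separate, relaxed molecules of the two sides at M06-2X/6-311+G(d,p)//B3LYP-D3(BJ)/def2-SVP in the gas phase. Its second basis set gives a reaction energy that comes to -53.8 kcal/mol in electronic energy between the separate, relaxed molecules of the two sides at M06-2X/6-31G(d)//B3LYP-D3(BJ)/def2-SVP in the gas phase. With the third functional, the calculation arrives at a reaction energy that comes to -56.4 kcal/mol in electronic energy between the separate, relaxed molecules of the two sides at PBE0-D3(BJ)/def2-SVP//B3LYP-D3(BJ)/def2-SVP in the gas phase.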